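`FC(F)[C:9]#[N+:4][S-:1].C[C:8](C)=[CH:2]CC#N>>C[C:8]1(C)[C:9](C(F)F)=[N:4][S:1][C@H:2]1CC#N`

`N#CC[C:9]#[N+:4][S-:1].C[C:8](C)=[CH:2]CC#N>>C[C:8]1(C)[C:9](CC#N)=[N:4][S:1][C@H:2]1CC#N`

One class holds both reactions shown: taken from left to right as drawn, either one is a 1,3-dipolar cycloaddition of a nitrile sulfide to an alkene.

The two reactions have one alkene in common: a double bond between C8, which carries two methyl groups, and C2, which carries one hydrogen and a cyanomethyl chain. It stands on the left-hand side of each reaction beside a nitrile sulfide, the chain C9, N4, S1, with a triple bond between C9 and N4, a formal positive charge on N4 and a formal negative charge on S1. On the right-hand side of each stands one molecule with a five-membered ring and no formal charges. The ring runs through C8, C9, N4, S1 and C2. Two bonds form, C9-C8 and S1-C2. C9-N4 drops to a double bond and C8-C2 drops to a single bond, so no pair of atoms loses its connection. The one group that differs stands on C9, an atom whose bonds change, on both sides of the reaction: the difluoromethyl member has a difluoromethyl group there, and the cyanomethyl member has a cyanomethyl group. The two fluorine atoms or the cyano group are attached to the carbon bonded to C9, one atom further off.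

Both reaction energies are defined alike: the difference between the separate, relaxed molecules of the two sides, with the left-hand side subtracted; a difference of 1.0 kcal/mol or less is too close to call; above that, the lower reaction energy is the more negative or less positive one; the structures of reactants and products were optimised once, at B3LYP-D3(BJ)/def2-SVP, and both levels use them; neither the kind of energy nor the medium changes: each number is an electronic reaction energy in the gas phase.

At B3LYP/def2-SVP the reaction energy of the difluoromethyl member is -39.9 kcal/mol and that of the cyanomethyl member -36.0 kcal/mol: a difference of 3.9 kcal/mol, and the difluoromethyl member lies lower.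

The difluoromethyl member's reaction energy at B3LYP-D3(BJ)/def2-SVP amounts to -51.7 kcal/mol, the cyanomethyl member's to -50.3 kcal/mol; the two differ by 1.4 kcal/mol, with the difluoromethyl member the lower.

The cyanomethyl member's reaction energy less the difluoromethyl member's equals the energy of an exchange on paper, in which the cyanomethyl member's reaction runs forwards and the difluoromethyl member's backwards.

The step from B3LYP/def2-SVP to B3LYP-D3(BJ)/def2-SVP changes the reaction energy of the difluoromethyl member by -11.8 kcal/mol and that of the cyanomethyl member by -14.3 kcal/mol; that takes the difference from +3.9 kcal/mol to +1.4 kcal/mol: a change of 2.5 kcal/mol.

For 1,143 counted pairs from 638 reactions of the class, the median sizes are 10.1 kcal/mol for the shift of a reaction energy and 0.8 kcal/mol for the change of a difference; in eight pairs out of ten the change stays at 1.9 kcal/mol or less; 887 pairs can be ranked at B3LYP/def2-SVP, and at B3LYP-D3(BJ)/def2-SVP the ranking is unchanged in 799, reversed in 6 and lost, as too close, in 82; the pairs counted for the class include this pair.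

Looking ahead to the next pair of this class, carry the difference at B3LYP/def2-SVP over unchanged; eight times out of ten the difference at B3LYP-D3(BJ)/def2-SVP lies within 1.9 kcal/mol of that; the lower member stays the lower in 799 of 887 pairs that can be ranked; for a single reaction energy the median shift is 10.1 kcal/mol: at least twice a difference's 0.8 kcal/mol; the counts compare one setting with the other and give no verdict on either level.

This pair's own difference changes by 2.5 kcal/mol between the two settings, outside the rule's 1.9 kcal/mol; at B3LYP/def2-SVP as at B3LYP-D3(BJ)/def2-SVP, the lower reaction energy belongs to the difluoromethyl member.

How often such an estimate holds was counted on some computed cases of the class; for further cases it may hold less often.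

On the same geometries the more reliable ωB97M-V/def2-TZVP gives reaction energies of -59.6 kcal/mol for the difluoromethyl member and -58.5 kcal/mol for the cyanomethyl member.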